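How high is the barrier in this step? Turn to the drawing, and you have the whole step in front of you: `[Rh+2:6]<-1<-2<-3<-4([O:5]C(=[O:3])C(C)(C)C)(<-[cH]5[cH]1[cH-]4[cH]2[cH]53)<-[n:1]1c(c2c(c(n1)Nc1ccc(Cl)cc1)cccc2)-c1cn(C)n[cH:4]1>>[Rh+2:6]<-1<-2<-3<-4<-5(<-[O:5]=C([OH:3])C(C)(C)C)(<-[cH-]6[cH]5[cH]4[cH]2[cH]63)[c:4]2c(-c3[n:1]1nc(c1ccccc13)Nc1ccc(cc1)Cl)cn(C)n2`.

The origin of the structures and energies is OrbMol v2, a neural network potential. Arrows in the drawing mark atoms through which ligands lend electrons to the metal, and neighbouring carbons with arrows are held side-on as one unit. By the drawing, Rh6-C4 and H4-O3 form, and C4-H4 breaks. The step is a metalation of an aromatic carbon by rhodium, with the proton passed to a bound carboxylate. What sits on the metal? At the start Rh6 bears cyclopentadienyl and pivalate. You also find N1 of the phthalazine ring on Rh6, and that ring carries the methylated pyrazole ring whose C4 bears H4. The pivalate holds on through O5 and leaves O3 unattached to the metal. At the start C4 touches Rh6, though the drawing shows no bond. The system holds one positive charge in all, with no counterion.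

A forecaster saw the structures, the kind of step and a remark on the starting form, and no number. The forecaster read the metal as a cationic half-sandwich centre with a bare cyclopentadienyl ring, fairly electrophilic and less crowded than a permethylated relative, and took N1 to hold the pyrazole near, with little strain in the closing ring. With C4 already touching Rh6, part of the cost of approach seemed paid, and O3 looked strongly basic in a gas-phase cation and well placed to reach H4. C4 sat beside the pyridine-like nitrogen of the pyrazole, which the forecaster thought made H4 fairly acidic and strengthened the growing metal-carbon bond, and so a low barrier seemed likely. The pivalic acid left on the metal, whose new hydroxyl could hydrogen-bond to that ring nitrogen, together with a strong metal-heteroaryl bond, led the forecaster to call the step mildly downhill. The saddle point was placed early to central, with Rh6-C4 almost formed and C4-H4 well stretched, the proton still nearer carbon than O3.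

Now you can set the calculation beside all this. OrbMol v2 approximates ωB97M-V/def2-TZVPD, and a small network trained at that level on like steps corrected the electronic energies. Electronic energies include no zero-point energy, and a hydrogen moves in this step. Barriers count from the starting minimum, in gas-phase electronic energy. The path crosses a barrier of 5.0 kcal/mol. The path was traced from one starting conformer. The barrier counts from the form with a free carboxylate arm, not from the chelate. The guess for the barrier, 10.0 kcal/mol, turned out 5.0 kcal/mol too high. The end lies 17.5 kcal/mol below the start. On the end minus the start the forecaster offered -5.0 kcal/mol, which is 12.5 kcal/mol too high.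

Where do the atoms stand along the way? In the starting form Rh6-C4 is 2.53 Å, at the top of the barrier 2.18 Å, in the final form 1.99 Å. The forecast of 2.18 Å for Rh6-C4 in the transition structure met the computed value. C4-H4 is 1.08 Å in the starting form and 1.26 Å at the top of the barrier. On C4-H4 at the transition state the forecaster said 1.32 Å, which is 0.06 Å too long. At the top of the barrier H4-O3 is 1.41 Å, in the final form 0.98 Å. Rh6-N1 stands at 2.07 Å at the top of the barrier, against 2.06 Å in the starting form and 2.07 Å in the final form. Rh6-O5 stands at 2.06 Å at the top of the barrier, against 2.02 Å in the starting form and 2.12 Å in the final form. The angle C4-H4-O3 is 163° at the top of the barrier. The angle O5-Rh6-C4 measures 99° at the top of the barrier.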